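Groups at the reacting atoms, read straight off the drawing: `CCOC(=O)[C:8](COC/[CH:7]=[CH:1]/[CH:5]=[CH2:2])=[CH2:9]>>CCOC(=O)[C@:8]12COC[C@H:7]1[CH:1]=[CH:5][CH2:2][CH2:9]2`. As drawn, from left to right, this step is an intramolecular Diels-Alder reaction.

C8 carries the ethyl ester group and a methylene that leads to the ether oxygen, and its double bond goes to C9, a bare methylene end. C7 sits at the other end of the chain: it carries one hydrogen and a methylene bonded to that same oxygen, so the linker from C8 to C7 runs methylene, oxygen, methylene, three atoms in all. From C7 the conjugated part runs on through C1 and C5 to C2, with double bonds C1-C7 and C2-C5 joined by the single bond C5-C1. The C1-C7 double bond is drawn trans, with the linker and C5 on opposite sides. C1 and C5 each bear one hydrogen and nothing else, and C2 is a methylene end like C9. The diene and its alkene partner are therefore parts of one molecule, and the ester stands on the alkene carbon tied to the linker.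

Two bonds form: C2-C9 joins the two methylene ends, and C7-C8 joins the two carbons that hold the linker. C2-C5, C1-C7 and C9-C8 each drop to a single bond, and C5-C1 rises to a double bond. New in the product are a six-membered carbocycle with its one double bond at C5-C1 and a five-membered ring holding the oxygen, the two rings sharing C7-C8. C8 is now a quaternary carbon bearing the ester, C7 keeps its one hydrogen, and both are stereocentres.

On geometries from B3LYP-D3(BJ)/def2-SVP throughout: electronic energies in the gas phase, with barriers from the reactant at its lowest located minimum. Between M06-2X/def2-TZVP and ωB97M-V/def2-TZVP this step's barrier moves by -0.3 kcal/mol: from 23.5 kcal/mol to 23.2 kcal/mol. Among the 329 steps of its class computed alike the median move is +0.2 kcal/mol; between -0.2 kcal/mol and +0.7 kcal/mol lie eight of ten: this step lies under the lower end of that span. Between M06-2X/def2-TZVP and ωB97M-V/def2-TZVP the class's median move is small, +0.2 kcal/mol: on a next step of this class computed alike it is the allowance that counts: 0.5 kcal/mol around the barrier at M06-2X/def2-TZVP with the median added, as in eight of ten or more of these steps. This step's own sum, 23.7 kcal/mol, misses its barrier at ωB97M-V/def2-TZVP by 0.5 kcal/mol: within the allowance.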